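Which groups sit on the reacting atoms of `C1CC1[N+:2](=[CH2:8])[O-:9].CO/[CH:3]=[CH:4]/C>>CO[C@H:3]1[CH2:8][N:2](C2CC2)[O:9][C@@H:4]1C`? C8 is a methylene end with no substituent. N2 bears a cyclopropyl group and a formal positive charge, and O9 a formal negative charge. On the other partner, C3 carries a methoxy group and C4 a methyl group.

Which bonds must change? C8-C3 forms and O9-C4 forms, so a ring of five atoms closes. C8-N2 drops to a single bond, and C3-C4 drops to a single bond. As drawn, from left to right, this step is a 1,3-dipolar cycloaddition of a nitrone to an alkene.

What should the structures promise? The forecaster assumed that a single cyclic transition state would keep the barrier in check. The forecaster reasoned that the methoxy group would steer O9 toward C3. One would expect the drawn pairing of C8 with C3 to add to the barrier as a mismatch. The forecaster argued that the bare methylene end would hold the barrier down. The forecaster reasoned that trading two pi bonds for two sigma bonds would release energy. The two adjacent substituents on the new ring should reduce that release somewhat.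

How high is the barrier? The setting, unless another is named: electronic energy, ωB97M-V/def2-TZVP//B3LYP-D3(BJ)/def2-SVP, the gas phase, with a barrier measured from the separated molecules. For this endo saddle point the calculation finds a barrier that comes to 22.4 kcal/mol above the separated molecules, in electronic energy at ωB97M-V/def2-TZVP//B3LYP-D3(BJ)/def2-SVP in the gas phase. Endo and exo go by the alkene's methyl group here, and not by its ether group. The blind forecast of 15.0 kcal/mol for the barrier in electronic energy above the separated molecules at ωB97M-V/def2-TZVP//B3LYP-D3(BJ)/def2-SVP in the gas phase turned out 7.4 kcal/mol too low.

From where is the climb counted? The two partners also form a complex, and that second zero gives a barrier that comes to 24.7 kcal/mol above the complex of the two partners, in electronic energy at ωB97M-V/def2-TZVP//B3LYP-D3(BJ)/def2-SVP in the gas phase. The distance between the two zeros can be read at the level of the geometries as well. Counted from the complex of the two partners the barrier in electronic energy at B3LYP-D3(BJ)/def2-SVP in the gas phase is 4.3 kcal/mol higher than counted from the separated molecules. The depth of the complex is no sharp number here: in a double-zeta basis close partners borrow each other's basis functions, and that lowers both the complex and the transition state by a few kcal/mol against the separated molecules.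

What do other levels make of the same structures? One set of structures, the saddle point and the minima on both sides as optimised at B3LYP-D3(BJ)/def2-SVP, gives a barrier in electronic energy above the separated molecules in the gas phase of 17.7 kcal/mol at B3LYP-D3(BJ)/def2-SVP, 23.4 kcal/mol at M06-2X/def2-TZVP, 21.8 kcal/mol at ωB97X-D/6-311+G(d,p) and 22.4 kcal/mol at ωB97M-V/def2-TZVP. Each shift can also be stated on its own. With B3LYP-D3(BJ)/def2-SVP as the reference, M06-2X/def2-TZVP//B3LYP-D3(BJ)/def2-SVP gives a barrier, counted from the separated molecules, that is 5.7 kcal/mol higher, in electronic energy in the gas phase. Likewise, with B3LYP-D3(BJ)/def2-SVP as the reference, ωB97X-D/6-311+G(d,p)//B3LYP-D3(BJ)/def2-SVP gives a barrier, counted from the separated molecules, that is 4.1 kcal/mol higher, in electronic energy in the gas phase.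

Where does the step lead? The path closes with a reaction energy of -22.8 kcal/mol between the minima at the two ends of the path, in electronic energy at ωB97M-V/def2-TZVP//B3LYP-D3(BJ)/def2-SVP in the gas phase. The calculation also gives a reaction energy of -15.8 kcal/mol between the minima at the two ends of the path, in electronic energy at B3LYP-D3(BJ)/def2-SVP in the gas phase. The two sides show a reaction energy of -34.0 kcal/mol between the separate, relaxed molecules of the two sides, in electronic energy at ωB97M-V/def2-TZVP//B3LYP-D3(BJ)/def2-SVP in the gas phase. The blind forecast of -32.0 kcal/mol for the reaction energy in electronic energy between the separate, relaxed molecules of the two sides at ωB97M-V/def2-TZVP//B3LYP-D3(BJ)/def2-SVP in the gas phase turned out 2.0 kcal/mol too high, which counts as a hit.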